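`C[N:5]=[CH2:6].N[C:8](=O)[OH:2]`

Let us draw the ring in which the bonds change: at the saddle point the reacting atoms C6, N5, O2 and C8 form a ring of four atoms. On one side we have the imine `C[N:5]=[CH2:6]`, with N5 doubly bonded to the methylene carbon C6. On the other side we have `N[C:8](=O)[OH:2]`, where the carbonyl carbon C8 carries the hydroxyl oxygen O2. Now we read the product, `C[N:5]([OH:2])[CH2:6][C:8](N)=O`. The hydroxyl group sits on N5, and C6 is joined to C8. From the drawings, then, C6-C8 forms and N5-O2 forms, while C8-O2 breaks. C6-N5 drops to a single bond. In effect the imine double bond is inserted between the carbonyl carbon and its hydroxyl group, all in the same step.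

We locate the saddle point and the minima on both sides at B3LYP-D3(BJ)/def2-SVP, and we keep these geometries for everything else; the other levels are single points on them. Two questions go on the board. How high is the barrier of this step? And by how much does the number differ once the energy is evaluated at another level?

Before any energy we fix our convention: unless something else is named, an energy here is an electronic energy at B3LYP-D3(BJ)/def2-SVP in the gas phase, and a barrier is counted from the separated molecules.

We take the shifts to begin with. For one of the single-point levels, in electronic energy in the gas phase, the change from B3LYP-D3(BJ)/def2-SVP to M06-2X/def2-TZVP//B3LYP-D3(BJ)/def2-SVP raises the barrier, counted from the separated molecules, by 11.1 kcal/mol. For the other, in electronic energy in the gas phase, the change from B3LYP-D3(BJ)/def2-SVP to ωB97M-V/def2-TZVP//B3LYP-D3(BJ)/def2-SVP raises the barrier, counted from the separated molecules, by 6.8 kcal/mol.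

Now the barriers themselves, in the same order of levels. At the geometry's own level the calculation gives a barrier in electronic energy above the separated molecules at B3LYP-D3(BJ)/def2-SVP in the gas phase that comes to 84.4 kcal/mol. Next we write down a barrier in electronic energy above the separated molecules at M06-2X/def2-TZVP//B3LYP-D3(BJ)/def2-SVP in the gas phase that comes to 95.5 kcal/mol. Beside it on the board stands a barrier in electronic energy above the separated molecules at ωB97M-V/def2-TZVP//B3LYP-D3(BJ)/def2-SVP in the gas phase that comes to 91.2 kcal/mol.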